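Which bonds have to be made and which broken in `C[S@@:2]([CH2:3][C:7](Cl)=[CH2:4])=[N:9]C(=O)c1cccc(C#N)c1>>C[S:2][N:9](C(=O)c1cccc(C#N)c1)[CH2:4][C:7](Cl)=[CH2:3]`? Reading the two sides, C4-N9 forms and C3-S2 breaks. As drawn, from left to right, this step is a [2,3] rearrangement of an allyl sulfilimine to an N-allyl sulfenamide.

What else has to change? The chain on sulfur runs from the methylene C3 to C7, which bears the chlorine, and on to the methylene end C4. On the left C4 is the doubly bonded end; on the right C3 is, and C4 is bonded to N9. So C4-C7 drops to a single bond and C7-C3 rises to a double bond, while S2-N9 drops from a double to a single bond. N9 carries the cyanobenzoyl group on both sides, and S2 keeps its methyl group.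

A careful reader now asks what any barrier for this step is a barrier of: which structures, and which level? The saddle point and the minima on both sides were optimised at B3LYP-D3(BJ)/def2-SVP, and each other level named here is a single point on those structures. Here the level is B3LYP-D3(BJ)/def2-SVP in the gas phase, energies are told in electronic energy and a barrier is measured from the reactant at its lowest located minimum, save where something else is named. How high, then, is the saddle point? The optimised structures yield a 15.8 kcal/mol barrier above the reactant at its lowest located minimum, in electronic energy at B3LYP-D3(BJ)/def2-SVP in the gas phase. The first single point comes to a 17.8 kcal/mol barrier above the reactant at its lowest located minimum, in electronic energy at B3LYP/def2-SVP//B3LYP-D3(BJ)/def2-SVP in the gas phase. The next level in line returns a 21.8 kcal/mol barrier above the reactant at its lowest located minimum, in electronic energy at M06-2X/6-31G(d)//B3LYP-D3(BJ)/def2-SVP in the gas phase. The last level to ask yields a 26.0 kcal/mol barrier above the reactant at its lowest located minimum, in electronic energy at ωB97M-V/def2-TZVP//B3LYP-D3(BJ)/def2-SVP in the gas phase.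

The other end of the step needs the same questioning: where does the product stand against the reactant? The optimised structures yield a reaction energy of -22.5 kcal/mol between the reactant and the product, each at its lowest located minimum, in electronic energy at B3LYP-D3(BJ)/def2-SVP in the gas phase. The first single point comes to a reaction energy of -21.0 kcal/mol between the reactant and the product, each at its lowest located minimum, in electronic energy at B3LYP/def2-SVP//B3LYP-D3(BJ)/def2-SVP in the gas phase. Next stands a reaction energy of -21.2 kcal/mol between the reactant and the product, each at its lowest located minimum, in electronic energy at M06-2X/6-31G(d)//B3LYP-D3(BJ)/def2-SVP in the gas phase. The last level returns a reaction energy of -15.3 kcal/mol between the reactant and the product, each at its lowest located minimum, in electronic energy at ωB97M-V/def2-TZVP//B3LYP-D3(BJ)/def2-SVP in the gas phase.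

How large is each difference in the barrier, counted against the level of the geometry? Taking the levels in the same order, in electronic energy in the gas phase, the change from B3LYP-D3(BJ)/def2-SVP to B3LYP/def2-SVP//B3LYP-D3(BJ)/def2-SVP raises the barrier, counted from the reactant at its lowest located minimum, by 2.0 kcal/mol. Next, in electronic energy in the gas phase, the change from B3LYP-D3(BJ)/def2-SVP to M06-2X/6-31G(d)//B3LYP-D3(BJ)/def2-SVP raises the barrier, counted from the reactant at its lowest located minimum, by 6.0 kcal/mol. Finally, in electronic energy in the gas phase, the change from B3LYP-D3(BJ)/def2-SVP to ωB97M-V/def2-TZVP//B3LYP-D3(BJ)/def2-SVP raises the barrier, counted from the reactant at its lowest located minimum, by 10.2 kcal/mol.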